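`Clc1cccc([N:8]=[N+:2]=[N-:5])c1.C/[CH:4]=[CH:6]/[N+](=O)[O-]`

Substituents first: N8 of the azide carries a chlorophenyl ring, C4 of the alkene carries a methyl group, and C6 carries a nitro group. N5 is the free end of the azide chain and N2 its middle atom. The step as drawn: `Clc1cccc([N:8]=[N+:2]=[N-:5])c1.C/[CH:4]=[CH:6]/[N+](=O)[O-]>>C[C@H:4]1[N:8](c2cccc(Cl)c2)[N:2]=[N:5][C@@H:6]1[N+](=O)[O-]`.

The step drawn here, read from left to right, is a 1,3-dipolar cycloaddition of an azide to an alkene.

Two bonds form, N8-C4 and N5-C6. The product is a five-membered ring bearing the methyl group, the nitro group and the chlorophenyl ring.

The forecaster mistakenly reasoned that the nitro group would make C6 the electron-poor end of the alkene and that N5 would be the nucleophilic end of the azide; in fact the electron-poor end is C4 and the nucleophilic end is the substituted nitrogen, N8. On the forecaster's premise, the polarity match should speed the step compared with an unactivated alkene. The forecaster expected the chlorine to raise the barrier a little, and it expected the methyl group on C4 to do the same. On the energy of the whole step, two sigma bonds replacing two pi bonds should release energy. The forecaster thought the nitro group would lose some conjugation with the alkene.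

For the energies, the level is ωB97M-V/def2-TZVP//B3LYP-D3(BJ)/def2-SVP in the gas phase, the energies are given in electronic energy and a barrier is counted from the separated molecules, unless something else is named. The calculation gives an 18.2 kcal/mol barrier in electronic energy above the separated molecules at ωB97M-V/def2-TZVP//B3LYP-D3(BJ)/def2-SVP in the gas phase. On the height of the climb, the blind forecast of 18.0 kcal/mol for the barrier in electronic energy above the separated molecules at ωB97M-V/def2-TZVP//B3LYP-D3(BJ)/def2-SVP in the gas phase was 0.2 kcal/mol too low, which counts as a hit.

Now the same saddle point in other kinds of energy. Zero-point energy brings a 19.2 kcal/mol barrier in electronic energy with zero-point energy above the separated molecules at ωB97M-V/def2-TZVP//B3LYP-D3(BJ)/def2-SVP in the gas phase. Enthalpy brings an 18.7 kcal/mol barrier in enthalpy above the separated molecules at ωB97M-V/def2-TZVP//B3LYP-D3(BJ)/def2-SVP in the gas phase. Free energy is the next kind, with a 31.8 kcal/mol barrier in free energy (harmonic, 1 atm) above the separated molecules at ωB97M-V/def2-TZVP//B3LYP-D3(BJ)/def2-SVP in the gas phase.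

The low-mode treatment after Grimme places each vibration's entropy between that of a harmonic oscillator and that of a free rotor, closer to the rotor the softer the vibration, while zero-point energy and enthalpy stay harmonic. With it the saddle point shows a 33.1 kcal/mol barrier in free energy (low modes after Grimme, 1 atm) above the separated molecules at ωB97M-V/def2-TZVP//B3LYP-D3(BJ)/def2-SVP in the gas phase. Its partner for the other standard state is a 31.2 kcal/mol barrier in free energy (low modes after Grimme, 1 M) above the separated molecules at ωB97M-V/def2-TZVP//B3LYP-D3(BJ)/def2-SVP in the gas phase.

Next comes the level of theory. With the saddle point and the minima on both sides kept as optimised at B3LYP-D3(BJ)/def2-SVP, the barrier in electronic energy above the separated molecules in the gas phase comes to 12.5 kcal/mol at B3LYP-D3(BJ)/def2-SVP, 16.3 kcal/mol at B3LYP-D3(BJ)/def2-TZVP, 15.5 kcal/mol at PBE0-D3(BJ)/def2-TZVP, 16.3 kcal/mol at ωB97X-D/def2-SVP and 18.2 kcal/mol at ωB97M-V/def2-TZVP.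

Last of all, at B3LYP-D3(BJ)/def2-SVP, in electronic energy, the SMD (solvation model based on density) continuum model of acetonitrile in place of the gas phase moves the barrier, counted from the separated molecules, by 0.8 kcal/mol: the two values count as about the same.

Now where the step leads. The path ends with a -19.5 kcal/mol reaction energy in electronic energy between the minima at the two ends of the path at ωB97M-V/def2-TZVP//B3LYP-D3(BJ)/def2-SVP in the gas phase. The blind forecast of -26.0 kcal/mol for the reaction energy in electronic energy between the separate, relaxed molecules of the two sides at ωB97M-V/def2-TZVP//B3LYP-D3(BJ)/def2-SVP in the gas phase was 1.8 kcal/mol too high, which counts as a hit.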